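`C[B:7](C)[CH2:1]/[CH:4]=[CH:6]\Cc1ccccc1`

A: Boron B7 carries two methyl groups and sits on the methylene carbon C1, next to the alkene carbon C4, and the other alkene carbon C6 bears a benzyl group: `C[B:7](C)[CH2:1]/[CH:4]=[CH:6]\Cc1ccccc1>>C[B:7](C)[C@H:6](Cc1ccccc1)[CH:4]=[CH2:1]`.

B: Which bonds change?

A: B7-C6 forms and B7-C1 breaks, while C1-C4 rises to a double bond and C4-C6 drops to a single bond. The step drawn here, read from left to right, is a 1,3-borotropic shift of an allylboron compound.

B: What would one expect from the structures alone?

A: The forecaster reasoned that the empty orbital on boron should accept electron density from the alkene as B7-C1 stretches. The forecaster argued that boron should then bridge C1 and C6 in one concerted transfer. It thought the benzyl group should make the new bond to C6 harder to form.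

B: And the energy balance of the step?

A: The forecaster expected the terminal alkene of the product to be less stable than the internal cis alkene of the reactant. It reasoned that boron should also sit worse on the secondary carbon C6 than on the primary carbon C1. The forecaster concluded that the product should lie above the reactant.

B: How high is the saddle point, then?

A: What follows is electronic energy at ωB97M-V/def2-TZVP on geometries from B3LYP-D3(BJ)/def2-SVP in the gas phase wherever nothing else is named, with each barrier counted from the reactant at its lowest located minimum. On that footing the calculation finds a barrier of 16.5 kcal/mol in electronic energy above the reactant at its lowest located minimum at ωB97M-V/def2-TZVP//B3LYP-D3(BJ)/def2-SVP in the gas phase. The blind forecast of 12.0 kcal/mol for the barrier in electronic energy above the reactant at its lowest located minimum at ωB97M-V/def2-TZVP//B3LYP-D3(BJ)/def2-SVP in the gas phase lies 4.5 kcal/mol under the calculated value.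

B: What happens beyond the bare electronic energy?

A: Zero-point energy brings a barrier of 17.3 kcal/mol in electronic energy with zero-point energy above the reactant at its lowest located minimum at ωB97M-V/def2-TZVP//B3LYP-D3(BJ)/def2-SVP in the gas phase. Enthalpy comes in with a barrier of 16.7 kcal/mol in enthalpy above the reactant at its lowest located minimum at ωB97M-V/def2-TZVP//B3LYP-D3(BJ)/def2-SVP in the gas phase.

B: And what exactly is the free energy of activation?

A: It is the gap between the transition state and the reactant that governs the rate of the step at a given temperature. The harmonic treatment yields a barrier of 17.5 kcal/mol in free energy (harmonic, 1 atm) above the reactant at its lowest located minimum at ωB97M-V/def2-TZVP//B3LYP-D3(BJ)/def2-SVP in the gas phase. The other standard state yields a barrier of 17.5 kcal/mol in free energy (harmonic, 1 M) above the reactant at its lowest located minimum at ωB97M-V/def2-TZVP//B3LYP-D3(BJ)/def2-SVP in the gas phase.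

B: What do the low modes do?

A: Their treatment brings a barrier of 17.8 kcal/mol in free energy (low modes after Grimme, 1 atm) above the reactant at its lowest located minimum at ωB97M-V/def2-TZVP//B3LYP-D3(BJ)/def2-SVP in the gas phase. A change of standard state then brings a barrier of 17.8 kcal/mol in free energy (low modes after Grimme, 1 M) above the reactant at its lowest located minimum at ωB97M-V/def2-TZVP//B3LYP-D3(BJ)/def2-SVP in the gas phase.

B: Is there a second place to start the count?

A: The reactant end of the path is one, with a barrier of 14.4 kcal/mol in electronic energy above the minimum at the reactant end of the path at ωB97M-V/def2-TZVP//B3LYP-D3(BJ)/def2-SVP in the gas phase.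

B: Where does the step lead?

A: The path shows a 2.6 kcal/mol reaction energy in electronic energy between the minima at the two ends of the path at ωB97M-V/def2-TZVP//B3LYP-D3(BJ)/def2-SVP in the gas phase. The geometry method shows a 3.0 kcal/mol reaction energy in electronic energy between the minima at the two ends of the path at B3LYP-D3(BJ)/def2-SVP in the gas phase. The two sides show a 2.9 kcal/mol reaction energy in electronic energy between the separate, relaxed molecules of the two sides at ωB97M-V/def2-TZVP//B3LYP-D3(BJ)/def2-SVP in the gas phase. The blind forecast of 2.5 kcal/mol for the reaction energy in electronic energy between the separate, relaxed molecules of the two sides at ωB97M-V/def2-TZVP//B3LYP-D3(BJ)/def2-SVP in the gas phase lies 0.4 kcal/mol under the calculated value and counts as a hit.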